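A: What changes in this step, atom by atom, in `C[C:8]1(C)[CH:7]=[CH:4][C:2](c2cccnc2)=[CH:3][S:5]1>>C[C:8](C)=[CH:7]/[CH:4]=[C:2](/c1cccnc1)[CH:3]=[S:5]`?

B: Begin with what sits at the reacting atoms. C8 carries two methyl groups and no hydrogen, and its ring neighbours are S5 and C7. S5 carries no substituent; its second ring neighbour is C3. C3, C4 and C7 carry one hydrogen each. C2 carries a pyridine ring, bound through a ring carbon one atom removed from the ring nitrogen.

As drawn, from left to right, this step is a six-electron ring opening of a 2H-thiopyran, in which the bond from sulfur to the saturated ring carbon breaks, to an open-chain thiocarbonyl compound with a cis middle double bond.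

The reactant is a six-membered ring of one sulfur and five carbons. Inside it, C7-C4 and C2-C3 are the two double bonds, joined through the single bond C4-C2. On the product side S5-C8 is gone, and no new pair of atoms is joined. C8-C7 rises to a double bond, as do C4-C2 and S5-C3. C7-C4 drops to a single bond, and so does C2-C3. The product is an open chain of three double bonds, each separated from the next by one single bond, with S5 at one end and C8, bearing its two methyl groups, at the other.

By reaction energy is meant the difference between the reactant and the product, each at its lowest located minimum; one set of geometries, optimised at B3LYP-D3(BJ)/def2-SVP, serves both levels; all energies are electronic energies in the gas phase. At B3LYP-D3(BJ)/def2-SVP this step's reaction energy is 12.7 kcal/mol; at ωB97M-V/def2-TZVP it is 19.0 kcal/mol; that is a shift of +6.3 kcal/mol. Over 290 counted steps of this class, shifts run from +3.8 kcal/mol to +7.0 kcal/mol in eight cases of ten, with a median of +5.6 kcal/mol; this step is among those counted and lies inside that span. For a further step in this class, add 5.6 kcal/mol to its reaction energy at B3LYP-D3(BJ)/def2-SVP to estimate the one at ωB97M-V/def2-TZVP, with a margin of 1.8 kcal/mol, that span's farthest reach from its median; it is the shift's spread that the margin measures: how near either level comes to the true value is another matter. On this step: 12.7 kcal/mol plus 5.6 kcal/mol gives 18.3 kcal/mol, where ωB97M-V/def2-TZVP gives 19.0 kcal/mol, 0.7 kcal/mol away, inside the margin.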